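The bonds that have to be made and broken can be named by atom label on the reaction as drawn: `C[N+:3](C)([C@H:8](C=O)[CH3:6])[O-:7]>>O=C[CH:8]=[CH2:6].C[N:3](C)[OH:7]`. The step drawn here, read from left to right, is a Cope elimination. H6-O7 is the one bond that forms, H6-C6 and C8-N3 are the two that break, and C6-C8 rises to a double bond.

The single reactant, `[CH3:6][C@@H:8](C=O)[N+:3](C)(C)[O-:7]`, is an amine oxide. Its nitrogen, N3, carries a formal positive charge and four substituents: two methyl groups, the oxygen O7 and the carbon C8. O7 carries the formal negative charge and has no other bond. C8 is a stereocentre as drawn, and it bears a hydrogen, a formyl group, the nitrogen N3 and the methyl carbon C6. H6 is one of the three hydrogens on C6.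

The atoms of the step therefore lie along one connected chain of the same molecule: O7 on N3, N3 on C8, C8 on C6 and H6 on C6. No second molecule takes part on the left of the arrow. The formyl group and the two methyl groups on N3 stand outside the list of changing bonds, and they appear unaltered on the right.

Two neutral molecules result. In `[CH2:6]=[CH:8]C=O`, propenal, the new double bond C6-C8 stands next to the formyl group, C6 is a methylene end, and C8 has lost its stereocentre. In `C[N:3](C)[OH:7]`, N3 bears no formal charge and is still bonded to O7, which now bears the former H6 as a new hydroxyl group.

Barriers from the reactant at its lowest located minimum, in electronic energy, in the gas phase, on geometries optimised at B3LYP-D3(BJ)/def2-SVP. +3.1 kcal/mol: by so much this step's barrier moves from B3LYP-D3(BJ)/def2-SVP, 11.3 kcal/mol, to B3LYP-D3(BJ)/def2-TZVP, 14.4 kcal/mol. For that change the class's median is +2.9 kcal/mol over 58 steps computed alike; eight of ten lie between +1.7 kcal/mol and +3.7 kcal/mol; this step lies inside that span. For a next step of this class computed alike: add the class's median to the barrier at B3LYP-D3(BJ)/def2-SVP and allow for 1.2 kcal/mol: so near the sum came to the barrier at B3LYP-D3(BJ)/def2-TZVP in eight of ten or more of these steps. Tried on this step: 14.2 kcal/mol expected, 14.4 kcal/mol found at B3LYP-D3(BJ)/def2-TZVP: off by 0.2 kcal/mol, inside the allowance. On the same geometries the more reliable ωB97M-V/def2-TZVP gives this step a barrier of 24.1 kcal/mol.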